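`C[S@@:3](=[O:6])[C:5]1(C=O)CCCCC[CH2:8]1`

Where do you make H8-O6 and break H8-C8 and C5-S3 in `C[S@@:3](=[O:6])[C:5]1(C=O)CCCCC[CH2:8]1>>C[S:3][OH:6].O=C[C:5]1=[CH:8]CCCCC1`? The step drawn here, read from left to right, is a sulfoxide syn elimination. What is the reactant? You have a saturated seven-membered carbon ring. One ring carbon, C5, carries an aldehyde group and the sulfur S3, and its ring neighbour C8 carries H8 and one further hydrogen. S3 holds a methyl group and the doubly bonded oxygen O6, and it is a stereocentre as drawn. What happens at these atoms? H8 passes from C8 to O6, and S3 leaves C5, taking O6 with it. C8-C5 rises to a double bond. The link between S3 and O6 is drawn double on the left and single on the right. What comes out? You get two molecules. One is a small sulfur compound in which S3 bears the methyl group and O6, and O6 bears the former H8. The other is the ring alkene, an aldehyde on its alkene carbon C5. The barriers told here are electronic energies, all at B3LYP-D3(BJ)/def2-SVP; every barrier is taken from the reactant at its lowest located minimum; a solvent model enters by single points alone, on the geometries optimised in the gas phase. This step's barrier stands at 19.0 kcal/mol in a conductor-like polarizable continuum model of acetonitrile and at 18.7 kcal/mol in the SMD (solvation model based on density) continuum model of acetonitrile: the change of model shifts the barrier by -0.3 kcal/mol. Looking at all 117 counted steps of this class, the median of the shifts is -0.7 kcal/mol, and -1.0 kcal/mol to -0.4 kcal/mol is the span of eight in ten; this step is not one of the counted; it lies above that span. When a further step of the class is taken up, take 0.7 kcal/mol off its barrier in the conductor-like model of acetonitrile to estimate the one in the SMD model of acetonitrile; that estimate has a margin of 0.3 kcal/mol (so far does the span reach from its median); what the margin covers is the shift's spread among the counted steps, not a model's error. Carried out on this step, the rule gives 19.0 kcal/mol less 0.7 kcal/mol, that is 18.3 kcal/mol; computed in the SMD model of acetonitrile, the barrier is 18.7 kcal/mol, so that 0.4 kcal/mol lies between the two, outside the margin; without the 0.7 kcal/mol of the rule the gap is 0.3 kcal/mol, the smaller of the two: here the 0.7 kcal/mol takes the estimate further off. On the same geometries the more reliable ωB97M-V/def2-TZVP puts this step's gas-phase barrier 15.6 kcal/mol higher than B3LYP-D3(BJ)/def2-SVP does.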